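Here is the step, and you begin with the groups at its reacting atoms: `COC(OC)[C:8]1=[CH:3][CH2:6]N(C)[CH2:7]1>>COC(OC)[c:8]1[cH:3][cH:6]n(C)[cH:7]1.[H][H]`. As drawn, from left to right, this step is a loss of dihydrogen from a five-membered ring (a 1,4-elimination across the ring).

What sits at the reacting atoms? The reactant `COC(OC)[C:8]1=[CH:3][CH2:6]N(C)[CH2:7]1` is a dihydropyrrole, and C6 and C7 are its two methylene carbons, each bonded to the ring nitrogen, which bears a methyl group. C7 is also bonded to C8, and C8 carries the dimethoxymethyl group. C6 is bonded to C3, which holds one hydrogen and a double bond to C8. What stands on the other side? You find two molecules: `COC(OC)[c:8]1[cH:3][cH:6]n(C)[cH:7]1`, a pyrrole with the methyl group on nitrogen and the dimethoxymethyl group on C8, and dihydrogen, `[H][H]`. Which bond is new? H6-H7 forms, joining a hydrogen from C6 to one from C7. Which bonds are gone? H6-C6 breaks and C7-H7 breaks. And the ring bonds between carbons? C6-C3 rises to a double bond, C8-C7 rises to a double bond, and C3-C8 drops to a single bond.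

Each reaction energy is taken between the separate, relaxed molecules of the two sides; all energies are electronic energies in the gas phase; the geometries come from B3LYP-D3(BJ)/def2-SVP and stay the same at both levels. This step's reaction energy reads 1.6 kcal/mol at B3LYP/def2-SVP and 3.4 kcal/mol at B3LYP-D3(BJ)/def2-SVP; the shift is +1.8 kcal/mol. In this class, with 210 steps counted, the same change of level shifts the reaction energy by +1.7 kcal/mol in the median, by +1.4 kcal/mol to +2.1 kcal/mol in eight of ten; this step is among those counted and lies inside that span. For a further step in this class, the reaction energy at B3LYP-D3(BJ)/def2-SVP is estimated as the one at B3LYP/def2-SVP plus 1.7 kcal/mol, usually to within 0.4 kcal/mol, that span's farthest reach from its median; it is the shift's spread that the margin measures: how near either level comes to the true value is another matter. Worked on this step, 1.6 kcal/mol plus 1.7 kcal/mol makes 3.3 kcal/mol, where B3LYP-D3(BJ)/def2-SVP gives 3.4 kcal/mol; the difference, 0.1 kcal/mol, is inside the margin.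

How often such an estimate holds was counted on some computed cases of the class; for further cases it may hold less often.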